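In `CC(=O)[C-:6]([N+:4](CC(C)C)=[CH2:2])[C:9](C)=[O:3]`, C6 bears a formal negative charge and three neighbours: N4, an acetyl group that stays outside the drawn change, and a second acetyl group made up of C9, its methyl group and O3. N4 bears a formal positive charge, an isobutyl group and a double bond to the methylene end C2. The drawn product is `CC(=O)[C:6]1=[C:9](C)[O:3][CH2:2][N:4]1CC(C)C`. The step drawn here, read from left to right, is a ring closure of an acyl azomethine ylide to a 4-oxazoline. The atoms C2, N4, C6, C9 and O3 run in a chain, so joining its two ends closes a ring. The new bond C2-O3 forms. C6-C9 rises to a double bond. C9-O3 drops to a single bond, and N4-C2 drops to a single bond. The saddle point between the two structures is s-cis: the non-reacting carbonyl group on C6 has its oxygen on the same side of its bond to C6 as the forming double bond C6-C9.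

How high is that saddle point? Does one number answer this, or several? Which kind of energy is meant, and which level of theory?

Unless something else is named, an energy here is an electronic energy at ωB97M-V/def2-TZVP on geometries from B3LYP-D3(BJ)/def2-SVP in the gas phase, and a barrier is counted from the reactant at its lowest located minimum. The calculation gives a barrier of 3.2 kcal/mol in electronic energy above the reactant at its lowest located minimum at ωB97M-V/def2-TZVP//B3LYP-D3(BJ)/def2-SVP in the gas phase. Bare electronic energy is the first rung of a ladder of energies for the same saddle point. The second rung is a barrier of 2.9 kcal/mol in electronic energy with zero-point energy above the reactant at its lowest located minimum at ωB97M-V/def2-TZVP//B3LYP-D3(BJ)/def2-SVP in the gas phase. The third rung is a barrier of 2.5 kcal/mol in enthalpy above the reactant at its lowest located minimum at ωB97M-V/def2-TZVP//B3LYP-D3(BJ)/def2-SVP in the gas phase.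

The free energy of activation is the difference in Gibbs free energy between the transition state and the reactant, the quantity that enters the rate constant of transition state theory. The ring closure shows a barrier of 3.2 kcal/mol in free energy (harmonic, 1 atm) above the reactant at its lowest located minimum at ωB97M-V/def2-TZVP//B3LYP-D3(BJ)/def2-SVP in the gas phase. The treatment of the low modes comes next, with a barrier of 3.1 kcal/mol in free energy (low modes after Grimme, 1 atm) above the reactant at its lowest located minimum at ωB97M-V/def2-TZVP//B3LYP-D3(BJ)/def2-SVP in the gas phase. The standard state comes at the end of the ladder, with a barrier of 3.2 kcal/mol in free energy (harmonic, 1 M) above the reactant at its lowest located minimum at ωB97M-V/def2-TZVP//B3LYP-D3(BJ)/def2-SVP in the gas phase and a barrier of 3.1 kcal/mol in free energy (low modes after Grimme, 1 M) above the reactant at its lowest located minimum at ωB97M-V/def2-TZVP//B3LYP-D3(BJ)/def2-SVP in the gas phase.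

The same ladder exists on the level of the geometries themselves. There, going from electronic energy to enthalpy at B3LYP-D3(BJ)/def2-SVP in the gas phase moves the barrier, counted from the reactant at its lowest located minimum, by 0.7 kcal/mol, which counts as about the same. On that level too, going from electronic energy to free energy (low modes after Grimme, 1 atm) at B3LYP-D3(BJ)/def2-SVP in the gas phase moves the barrier, counted from the reactant at its lowest located minimum, by 0.2 kcal/mol, which counts as about the same.

The geometries now stay fixed while the level of theory changes. With the saddle point and the minima on both sides kept as optimised at B3LYP-D3(BJ)/def2-SVP, the barrier in electronic energy above the reactant at its lowest located minimum in the gas phase comes to 2.1 kcal/mol at B3LYP-D3(BJ)/def2-SVP, 5.4 kcal/mol at M06-2X/6-311+G(d,p), 3.8 kcal/mol at M06-2X/6-31G(d), 3.4 kcal/mol at ωB97X-D/def2-TZVP and 3.2 kcal/mol at ωB97M-V/def2-TZVP. Each of these levels can be held against the level of the geometries. Set against B3LYP-D3(BJ)/def2-SVP, M06-2X/6-311+G(d,p)//B3LYP-D3(BJ)/def2-SVP raises the barrier, counted from the reactant at its lowest located minimum, by 3.4 kcal/mol, both in electronic energy in the gas phase. Likewise, set against B3LYP-D3(BJ)/def2-SVP, M06-2X/6-31G(d)//B3LYP-D3(BJ)/def2-SVP raises the barrier, counted from the reactant at its lowest located minimum, by 1.7 kcal/mol, both in electronic energy in the gas phase. In the same way, set against B3LYP-D3(BJ)/def2-SVP, ωB97X-D/def2-TZVP//B3LYP-D3(BJ)/def2-SVP raises the barrier, counted from the reactant at its lowest located minimum, by 1.4 kcal/mol, both in electronic energy in the gas phase.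

Past the saddle point lies the ring. The ring closure has a reaction energy of -14.5 kcal/mol in electronic energy between the minima at the two ends of the path at ωB97M-V/def2-TZVP//B3LYP-D3(BJ)/def2-SVP in the gas phase. The same path shows a reaction energy of -10.2 kcal/mol in electronic energy between the minima at the two ends of the path at B3LYP-D3(BJ)/def2-SVP in the gas phase.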